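Question: follow the step `C1CC[CH:2]=[N+:1]([O-:6])C1.C[N:3]=[CH2:9]>>C[N:3]1[C@H:2]2CCCC[N:1]2[O:6][CH2:9]1` from the drawn structures to its barrier and its end point.

Does one of the two new bonds, C2-N3 or O6-C9, form ahead of the other, and how high is the climb?

The step drawn here, read from left to right, is a 1,3-dipolar cycloaddition of a nitrone to an imine.

Partner A is `[O-:6][N+:1]1=[CH:2]CCCC1`, which bears N1, C2 and O6, and partner B is `[CH2:9]=[N:3]C`, which bears N3 and C9. Partner A is a six-membered ring in which N1 carries a formal positive charge, is double-bonded to C2 and is single-bonded to O6, which carries a formal negative charge. C2 bears one hydrogen. In partner B, N3 carries a methyl group and is double-bonded to C9, a methylene end.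

The product is `C[N:3]1[CH2:9][O:6][N:1]2CCCC[C@H:2]12`. Two bonds form, C2-N3 and O6-C9. C2-N1 drops to a single bond, and N3-C9 drops to a single bond. At the transition state the reacting atoms form a ring of five atoms, in the exo shape.

How long are the new bonds at that point? The saddle point shows C2-N3 at 2.05 Å and O6-C9 at 1.95 Å at the transition state. The finished bonds have C2-N3 at 1.47 Å at the product end of the path and O6-C9 at 1.43 Å.

Now the bond orders, where the charges are IAO charges and the bond orders are of Wiberg's kind, in the IAO basis, at B3LYP-D3(BJ)/def2-SVP. How far has each new bond come? In the calculation, C2-N3 stands at 41% of its change in bond order at the transition state, and O6-C9 stands at 46% of its change in bond order. Along the path O6-C9 and C2-N3 change together. And the bonds of the two partners that lose order? The optimised structure has a C2-N1 bond order of 1.36 at the transition state and an N3-C9 bond order of 1.49. The path runs in one stage, and the saddle point is central.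

Which partner gives up charge? The computed answer is that partner A has given up 0.07 e of charge at the transition state.

How high is the climb? Here energies are given in electronic energy at ωB97M-V/def2-TZVP//B3LYP-D3(BJ)/def2-SVP in the gas phase, unless something else is named, and a barrier is counted from the separated molecules. The calculation arrives at a barrier in electronic energy above the separated molecules at ωB97M-V/def2-TZVP//B3LYP-D3(BJ)/def2-SVP in the gas phase that comes to 7.7 kcal/mol.

What does it cost to bend each partner into shape? Computed, the electronic distortion energy of partner A at B3LYP-D3(BJ)/def2-SVP in the gas phase, 17.9 kcal/mol, is larger than that of partner B, 9.2 kcal/mol. The 17.9 kcal/mol of electronic energy to distort partner A, the 9.2 kcal/mol of electronic energy to distort partner B and the electronic interaction energy of -22.2 kcal/mol between them add up to the barrier of 4.9 kcal/mol in electronic energy above the separated molecules at B3LYP-D3(BJ)/def2-SVP in the gas phase.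

Where does the step end? The path finishes with a reaction energy of -28.9 kcal/mol in electronic energy between the separate, relaxed molecules of the two sides at ωB97M-V/def2-TZVP//B3LYP-D3(BJ)/def2-SVP in the gas phase.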